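`C[Si](C)(C)[CH:3]=[N+:2]=[N-:4].C/[CH:5]=[CH:6]\C=O`

C3-C5 and N4-C6 are the two bonds that have to be made in `C[Si](C)(C)[CH:3]=[N+:2]=[N-:4].C/[CH:5]=[CH:6]\C=O>>C[Si](C)(C)[C@H:3]1[N:2]=[N:4][C@H:6](C=O)[C@@H:5]1C`. Neither partner loses an atom. On the left, C3 carries a hydrogen and the trimethylsilyl group and is joined to N2 by a double bond, and N2 is joined in turn to the terminal nitrogen N4. N2 bears the formal positive charge and N4 the formal negative charge. In the other partner, C5 carries a methyl group, C6 carries the aldehyde group, and C5 and C6 are joined by a double bond. Nothing has to be cut through entirely. C3-N2 drops to a single bond, and C5-C6 drops to a single bond. C3 and N4, the two ends of the three-atom chain, each gain a carbon partner, so a ring closes: the product holds a five-membered ring of C3, N2, N4, C6 and C5, with the formal charges gone. The silyl group stays on C3, the methyl group on C5 and the aldehyde group on C6.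

The step drawn here, read from left to right, is a 1,3-dipolar cycloaddition of a diazo compound to an alkene.

The path of this step is told by C3-C5 and N4-C6. Here the level is B3LYP-D3(BJ)/def2-SVP in the gas phase, energies are told in electronic energy and a barrier is measured from the complex of the two partners, save where something else is named. Charges are IAO charges and bond orders are Wiberg bond orders in the IAO basis. Take the atom pairs C3, C5 and N4, C6: at 3% of the stretch of the path in which the bonds change, the electronic energy at B3LYP-D3(BJ)/def2-SVP in the gas phase is 5.5 kcal/mol above the complex of the two partners, with C3-C5 at 2.60 Å (bond order 0.09), N4-C6 at 2.74 Å (0.04).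

Do C3-C5 and N4-C6 change together, or one after the other? Along the path N4-C6 lags behind C3-C5. Along the path the bonds change in one stage. Follow C3-C5: C3-C5 has made half of its change by 41% of the stretch of the path in which the bonds change. For N4-C6, N4-C6 has made half of its change by 63% of that stretch.

Where on this stretch does the transition state lie? The transition state lies at 40% of that stretch.

And how far have the two forming bonds come in bond order at that saddle point? The two forming bonds have made 37% of their change in bond order at the transition state, on average: by that measure (under 40% early, over 60% late) it is early; where it lies on the way, in per cent of the stretch, is another measure.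

How high is the transition state? The calculation finds a barrier of 14.5 kcal/mol in electronic energy above the complex of the two partners at B3LYP-D3(BJ)/def2-SVP in the gas phase. Beside it stands a barrier of 16.6 kcal/mol in electronic energy above the complex of the two partners at ωB97M-V/def2-TZVP//B3LYP-D3(BJ)/def2-SVP in the gas phase.

The atoms to look at in the saddle point are again C3, C5, N4 and C6: at 40% of the stretch of the path in which the bonds change, the electronic energy at B3LYP-D3(BJ)/def2-SVP in the gas phase is 14.5 kcal/mol above the complex of the two partners, with C3-C5 at 2.07 Å (bond order 0.48), N4-C6 at 2.40 Å (0.25). The point at 40% of that stretch is not the path's end: its energy stands 31.1 kcal/mol above the minimum at the product end of the path. The step has a reaction energy that comes to -16.6 kcal/mol in electronic energy between the minima at the two ends of the path at B3LYP-D3(BJ)/def2-SVP in the gas phase. On the same geometries the more reliable ωB97M-V/def2-TZVP gives this step a reaction energy of -24.9 kcal/mol.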